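Bonds to make and break in `COC(=O)c1ccc([N:5]([SiH3:7])[C:2](C)=[O:6])cc1>>COC(=O)c1ccc(/[N:5]=[C:2](\C)[O:6][SiH3:7])cc1`: Si7-O6 is the new one, Si7-N5 the one lost. As drawn, from left to right, this step is a 1,3-shift of a silyl group from nitrogen to oxygen.

Start with the reactant. N5 carries three substituents: the aromatic ring, the silyl group through Si7, and the acetyl carbon C2. It has no hydrogen on it. C2 bears a methyl group, a double bond to O6 and a single bond to N5, so the reactant is an acetamide whose nitrogen also holds the ring and the silyl group. Si7 bears three hydrogens, and N5 is its only neighbour among the heavy atoms. O6 is a carbonyl oxygen, bonded to C2 alone.

The four labelled atoms form a chain in the reactant: Si7 to N5, N5 to C2, C2 to O6. Si7 and O6 stand at its two ends and share no bond.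

The aromatic ring is a six-membered benzene ring with two substituents para to each other. N5 is on one ring carbon, and the opposite ring carbon holds a methyl ester group, joined through its carbonyl carbon. None of the ester atoms carries a label, and the ring and ester group are drawn identically on both sides of the arrow. Both molecules are neutral isomers, with no formal charge anywhere.

The product is a silyl imidate. Si7 is now bonded to O6, N5-C2 rises to a double bond, and C2-O6 drops to a single bond. N5 now bears the ring and C2, C2 bears the methyl group, N5 and O6, and O6 bridges C2 and Si7.

Both barriers count from the reactant at its lowest located minimum, at B3LYP-D3(BJ)/def2-SVP in the gas phase, with geometries and harmonic frequencies of that level; in this class one molecule passes through the saddle point. The energy that vibrations keep at absolute zero, the zero-point energy, differs between starting point and saddle point: that difference is added. In electronic energy 11.7 kcal/mol, with zero-point energy 11.7 kcal/mol: this reaction's correction comes to 0.0 kcal/mol. In the 104 reactions counted for this class the median correction is -0.5 kcal/mol, four in five from -0.8 kcal/mol to -0.3 kcal/mol. Taking 0.5 kcal/mol off the electronic barrier of each of these reactions gave the one with zero-point energy to within 0.3 kcal/mol in at least four cases in five: the margin to keep. 11.7 kcal/mol less 0.5 kcal/mol leaves 11.2 kcal/mol; computed: 11.7 kcal/mol; the gap, 0.5 kcal/mol, lies outside the margin.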